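How high is the barrier for this step? We put it on the board and read the drawing: `[Rh+2:4]<-1<-2<-3<-4(<-[n:1]5c(-c6sc(c[cH:5]6)C)c(-c6cc(C)no6)cnc5NCc5ccccn5)(<-[cH]5[cH]1[cH]2[cH]3[cH-]45)[O:2]C(=[O:3])C(C)(C)C>>[Rh+2:4]<-1<-2<-3<-45(<-[n:1]6c(c(-c7cc(no7)C)cnc6NCc6ncccc6)-c6[c:5]5cc(C)s6)(<-[cH]5[cH]1[cH-]2[cH]3[cH]45)<-[O:2]=C(C(C)(C)C)[OH:3]`. The energies and coordinates are those of OrbMol v2, which is a neural network potential. An arrow shows a ligand atom that lends electrons to the metal, and neighbouring carbons with arrows are held side-on as one unit. The step is a carbon-hydrogen cleavage at rhodium in which a bound carboxylate takes the hydrogen. In the starting complex Rh4 carries cyclopentadienyl and pivalate. We find N1 in a pyrimidine ring, and the carbon beside it carries the thiophene that holds C5 and H5. The next ring carbon carries an isoxazole, and a side arm on the far side of N1 runs through an amine nitrogen and a methylene group to a pyridine. At the start C5 is within reach of Rh4, a contact that is not drawn. By the drawing, Rh4-C5 and H5-O3 form, and C5-H5 breaks. The system holds a single positive charge in all, with no counterion. The start is the form with one carboxylate arm free, and the cost of getting there from the chelate is not counted.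

A forecaster saw a note on the starting form, the drawing and the kind of step, and no number. The forecaster judged the start well advanced along the path, with N1 and the pivalate already on the metal and C5 touching Rh4, leaving a compact transfer of H5 to the free oxygen O3. It reckoned that the cationic rhodium under a plain cyclopentadienyl ring, the electron-rich thiophene carbon and the fairly strong internal base all kept the barrier modest. Against these it set a small cost for pulling the pyrimidine and thiophene toward planarity, with the isoxazole crowding the link. It then weighed the loss of a rhodium-oxygen bond and a carbon-hydrogen bond against the gain of a strong rhodium-aryl bond and an oxygen-hydrogen bond, a trade it took to be close to thermoneutral. Because the acid stayed attached through O2 and its proton might gain a weak contact, it leaned slightly downhill. It pictured a saddle point late in metal-carbon bonding, with Rh4-C5 only a little longer than the final bond and C5-H5 substantially stretched.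

We now open the calculation. OrbMol v2 aims to copy ωB97M-V/def2-TZVPD, and a small network taught at this level on like steps corrected the electronic energies. Zero-point energy is missing from the electronic energies, while a hydrogen moves in this step. Barriers start from the starting minimum, in gas-phase electronic energy. The computation yields a 5.6 kcal/mol barrier. The barrier rests on a single starting conformer. For the barrier the guess came to 11.0 kcal/mol, 5.4 kcal/mol too high. The end lies 14.0 kcal/mol below the start. On the end minus the start the forecaster offered -3.0 kcal/mol, which is 11.0 kcal/mol too high.

We follow the atoms in motion, starting at the metal. In the first minimum Rh4-C5 is 2.45 Å, at the saddle point 2.17 Å, in the second minimum 2.02 Å. On Rh4-C5 at the transition state the forecaster offered 2.16 Å, which is 0.01 Å too short. Then we turn to the hydrogen on its way from carbon to oxygen. In the first minimum C5-H5 is 1.08 Å, at the saddle point 1.29 Å. The guess of 1.36 Å for C5-H5 in the transition state came out 0.07 Å too long. H5-O3 is 1.36 Å at the saddle and 0.98 Å in the second minimum. The angle C5-H5-O3 measures 170° in the transition state. We finish with the atoms that stay on Rh4. Rh4-O2 is 2.03 Å in the first minimum, 2.06 Å at the saddle and 2.13 Å in the second minimum. The angle O2-Rh4-C5 measures 99° at the transition state. The angle N1-Rh4-C5 passes from 77° at the transition state to 78° in the second minimum.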